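`[CH:5]#[N+:6][O-:8].C/[CH:3]=[N:7]/c1ccc([N+](=O)[O-])cc1`

Student: What does putting a bromo group on C5 in place of hydrogen do to this ring closure?

Tutor: Start with the hydrogen member as drawn, `[CH:5]#[N+:6][O-:8].C/[CH:3]=[N:7]/c1ccc([N+](=O)[O-])cc1>>C[C@H:3]1[O:8][N:6]=[CH:5][N:7]1c1ccc([N+](=O)[O-])cc1`. Two bonds form, C5-N7 and O8-C3. No bond is drawn as broken outright, and both molecules end up in one ring. That ring holds five atoms: C3, O8, N6, C5 and N7. N7-C3 drops to a single bond, and C5-N6 is drawn triple on the left and double on the right.

Now the change. The hydrogen member starts from `[CH:5]#[N+:6][O-:8]`, the bromo member from `[O-:8][N+:6]#[C:5]Br`. The other molecule, `C/[CH:3]=[N:7]/c1ccc([N+](=O)[O-])cc1`, is identical in both. The group that varies sits directly on C5, an atom that gains a bond, C5-N7. Two things are open. How high is the barrier for each member? And what does each transition state look like at the two new bonds?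

Take the energies in one convention: energies are given in electronic energy at ωB97M-V/def2-TZVP//B3LYP-D3(BJ)/def2-SVP in the gas phase and a barrier is counted from the separated molecules, unless something else is named. For this change of group on C5, from the hydrogen member to the bromo member the barrier in electronic energy above the separated molecules at ωB97M-V/def2-TZVP//B3LYP-D3(BJ)/def2-SVP in the gas phase goes down by 4.5 kcal/mol, from 12.4 kcal/mol to 7.9 kcal/mol.

Now the transition states. The bond to look at now is C5-N7, on the very atom that carries the group. At that bond, C5-N7 at the transition state of the hydrogen member, 1.99 Å, is shorter than that bond at the transition state of the bromo member, 2.03 Å.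

The other new bond is O8-C3, and O8 lies two bonds away from C5 in the starting molecule. To follow how far each bond has come, note that bond orders are Wiberg bond orders in the IAO basis, at B3LYP-D3(BJ)/def2-SVP. How does O8-C3 compare between the members, and what share of its change has each new bond made? The two members are about the same in the O8-C3 distance, the share of its change in bond order that C5-N7 has made and the share of its change in bond order that O8-C3 has made, all at the transition state.

Where on the path do these saddle points lie? The transition state is early in both members.

Then look at where the step ends. The reaction energy in electronic energy between the separate, relaxed molecules of the two sides at ωB97M-V/def2-TZVP//B3LYP-D3(BJ)/def2-SVP in the gas phase for the hydrogen member, -44.3 kcal/mol, is higher than that for the bromo member, -48.2 kcal/mol.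

To see how far the effect hangs on the method, set beside it this pair: the barrier in electronic energy above the separated molecules at B3LYP-D3(BJ)/def2-SVP in the gas phase for the hydrogen member, 8.9 kcal/mol, is higher than that for the bromo member, 3.9 kcal/mol.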